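`C[C:7]#[N+:1][CH2-:6].C[C:4](C=O)=[CH2:8]>>C[C:7]1=[N:1][CH2:6][CH2:8][C@:4]1(C)C=O`

`C[C:7]#[N+:1][CH2-:6].COC[C:4](C)=[CH2:8]>>COC[C@:4]1(C)[C:7](C)=[N:1][CH2:6][CH2:8]1`

Taken from left to right as drawn, the one reaction is a 1,3-dipolar cycloaddition of a nitrile ylide to an alkene and so is the other.

One group differs: C4 bears a formyl group in the formyl member and a methoxymethyl group in the methoxymethyl member. On the left of each reaction stand two molecules. One is the same nitrile ylide in both: its chain runs from C7, with its methyl group, through N1 to the methylene end C6, with a formal plus on N1 and a formal minus on C6. The other is an alkene with a terminal methylene C8 double-bonded to C4, which also carries a methyl group and the varied group. On the right of each reaction stands one molecule, a five-membered ring holding one nitrogen. Two bonds are new on the right, in both members: C7-C4 forms and C6-C8 forms. No bond is gone outright: C4-C8 drops to a single bond, the carbon-nitrogen triple bond of the ylide is drawn as a double bond, and the formal charges are gone. The changed group stands directly on C4 on each side, on an atom whose bonds change: on the left at one end of the alkene's double bond, on the right on the ring carbon bonded to C7 and C8. In the formyl member its carbonyl carbon is the atom on C4; in the methoxymethyl member its methylene carbon is.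

Either member's reaction energy is a difference between the separate, relaxed molecules of the two sides: right-hand side less left-hand side; at neither level is a structure relaxed again: reactants and products stand as optimised at B3LYP-D3(BJ)/def2-SVP; the reaction energies compared are electronic ones, for the gas phase; two reaction energies within 1.0 kcal/mol of each other are too close to call; otherwise the more negative one is named as the lower.

The formyl member's reaction energy at M06-2X/def2-TZVP amounts to -70.0 kcal/mol, the methoxymethyl member's to -73.4 kcal/mol: the methoxymethyl member is lower in reaction energy by 3.4 kcal/mol.

The formyl member has a reaction energy of -73.8 kcal/mol at ωB97M-V/def2-TZVP, the methoxymethyl member one of -77.5 kcal/mol; the methoxymethyl member's reaction energy is the lower of the two, by 3.7 kcal/mol.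

Subtracting the formyl member's reaction energy from the methoxymethyl member's gives the energy of a formal exchange: the methoxymethyl member's reaction forwards, the formyl member's backwards.

Between M06-2X/def2-TZVP and ωB97M-V/def2-TZVP the shifts in reaction energy are -3.8 kcal/mol for the formyl member, -4.1 kcal/mol for the methoxymethyl member; the difference was -3.4 kcal/mol and becomes -3.7 kcal/mol: a change of 0.3 kcal/mol.

For this class the count runs over 149 pairs, which draw on 176 reactions: one reaction energy shifts by 3.7 kcal/mol and a pair's difference by 0.2 kcal/mol (median sizes); in eight pairs out of ten the difference changes by 0.4 kcal/mol at most; ranking is possible at M06-2X/def2-TZVP for 107 pairs: at ωB97M-V/def2-TZVP the ranking comes out the same in 103, opposite in none, too close to call in 4; this pair is part of that count.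

Given a further pair from this class, carry the difference at M06-2X/def2-TZVP over unchanged; eight times out of ten the difference at ωB97M-V/def2-TZVP lies within 0.4 kcal/mol of that; of the 107 ranked pairs the ranking survives in 103; the 0.2 kcal/mol of a difference compares with 3.7 kcal/mol for a reaction energy on its own: at least double; agreement between the two settings is counted; the accuracy of either level is a separate matter.

The rule, applied to this pair, misses by 0.3 kcal/mol, within the 0.4 kcal/mol allowed; and the methoxymethyl member keeps the lower reaction energy from M06-2X/def2-TZVP to ωB97M-V/def2-TZVP.

How often such an estimate holds was counted on some computed cases of the class; for further cases it may hold less often.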